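`[H]/[N:3]=[CH:6]/[CH:4](CC)[OH:9]`

A: The forecaster reasoned that H9 would land on a doubly bonded nitrogen, so that the nitrogen fragment would emerge with a positive nitrogen and a negative carbon.

B: Let me put the drawings beside that. The reactant is `[H]/[N:3]=[CH:6]/[CH:4](CC)[OH:9]`. The hydroxyl group of O9 and H9 sits on C4. C4 also carries an ethyl group and is bonded to the imine carbon C6, which is doubly bonded to N3. The products are `[NH2+:3]=[CH-:6]` and `CC[CH:4]=[O:9]`.

A: Between the two drawings N3-H9 forms, C4-C6 breaks and O9-H9 breaks. C4-O9 rises to a double bond, which gives the aldehyde.

B: What did the forecaster make of the charged fragment?

A: It reasoned that the negative charge on C6 would have no acceptor group beside it. It thought the ethyl group on C4 could not make up for the cost of separating charge. The forecaster concluded that the product side should be costly to reach, and that the transition state would look like the products.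

B: And what did that mean for the geometry?

A: The forecaster expected C4-C6 to be largely broken at the transition state and stretched beyond a normal single bond. It expected H9 to be largely transferred, with N3-H9 expected close to a normal bond length.

B: And the height of the barrier?

A: The forecaster judged that the barrier should carry the price of the charge separation, and it guessed a figure on that ground.

B: Then the calculation. Which atoms make up the ring at the saddle point?

A: The reacting atoms N3, C6, C4, O9 and H9 form a ring of five atoms. The RGD1 data set reports no path followed from this saddle point at a DFT level; it assigned the saddle point to this reaction with a trained classifier. The saddle point and the energies are the set's: electronic energies at B3LYP-D3/TZVP in the gas phase, each side as the set optimised it, each molecule on its own. Ours, at B3LYP-D3(BJ)/def2-SVP on the set's geometries, are the bond orders (Wiberg, IAO basis) and the IAO charges. The optimised saddle point has N3-H9 at 1.08 Å at the transition state; the forecast of 1.20 Å for N3-H9 is 0.12 Å longer than the calculated value and counts as a hit.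

B: And the carbon-carbon bond?

A: The same structure shows C4-C6 at 2.36 Å. The forecast of 2.25 Å for C4-C6 is 0.11 Å shorter than the calculated value and counts as a hit.

B: What about the bond from O9 to H9?

A: There the calculation finds O9-H9 at 1.61 Å. In bond orders, the bond order of O9-H9 at the transition state, 0.16, is smaller than that of C4-C6, 0.36.

B: What do the bond to nitrogen and the carbonyl bond show in the same measure?

A: The new bond comes with a bond order of 0.71 for N3-H9 at the transition state, and the carbon-oxygen bond with a bond order of 1.58 for C4-O9.

B: How far has each bond come, as a share of its whole change?

A: For the two bonds to hydrogen, N3-H9 stands at 80% of its change in bond order, and O9-H9 stands at 80% of its change in bond order. C4-C6 stands at 63% of its change in bond order.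

B: So how does the carbon-carbon bond compare with the two bonds to hydrogen?

A: At the transition state, N3-H9 is further along than C4-C6, and at the transition state, O9-H9 is further along than C4-C6. Across all of them, the three forming and breaking bonds have made 74% of their change in bond order on average at the transition state, with a synchronicity of 0.93 at the transition state.

B: That brings us to the look of the saddle point.

A: On its position between the two sides: the blind forecast that the transition state would be late holds: this is a late transition state.

B: Now the energies. What does the step as a whole cost?

A: For the step as a whole the data set has a reaction energy that comes to 48.4 kcal/mol.

B: And the back reaction?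

A: The way back meets a 25.4 kcal/mol reverse barrier above the separate products.

B: How high is the forward climb?

A: The forward direction has a barrier above the reactant that comes to 73.8 kcal/mol. For that quantity, the blind forecast of 50.0 kcal/mol for the barrier lies 23.8 kcal/mol under the calculated value.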